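The forecaster could see the drawn structures, the list of bonds that change, the level and the medium; it could see no energy, no length and no bond order of the calculation. The reaction is `C=[C:3]([C:9](C)=[CH2:7])[CH:2](O)[OH:8]>>O[CH:2]=[O:8].C=[C:3]=[C:9](C)[CH3:7]`. The reactant `[CH2:7]=[C:9](C)[C:3](=C)[CH:2](O)[OH:8]` carries two hydroxyl groups on C2, and C2 is bonded to C3, one of the two inner carbons of a diene. The other inner carbon, C9, bears a methyl group and the methylene end C7. Between reactant and products C7-H8 forms, while O8-H8 breaks and C2-C3 breaks. As drawn, C2-O8 rises to a double bond, C3-C9 rises to a double bond, and C9-C7 drops to a single bond. The products are `[O:8]=[CH:2]O` and `C=[C:3]=[C:9](C)[CH3:7]`. The reacting atoms H8, O8, C2, C3, C9 and C7 form a ring of six atoms at the transition state.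

For the barrier, the forecaster reasoned from the usual height of fragmentations of this type. It reasoned that the second hydroxyl group on C2 would donate into the developing carbonyl group and bring the barrier down. Against this, the forecaster argued that the ring would have to bend around a carbon that is becoming linear. It thought that the breaking C2-C3 bond would overlap poorly with the pi system unless the diene twisted, and that this would push the barrier up. For the geometry, the forecaster assumed a hydrogen roughly in the middle of its transfer. It reasoned that an oxygen giving the hydrogen to a carbon would leave C7-H8 rather long. The forecaster judged the cumulated product costly and the barrier high, so it expected C2-C3 to be substantially stretched. From the same reasons the forecaster concluded that the transition state would lie toward the product side.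

The RGD1 data set gives the saddle point and the energies: electronic energies at B3LYP-D3/TZVP in the gas phase, each side as the set optimised it, each molecule on its own. Ours, on the set's geometries, are the bond orders (Wiberg, IAO basis) and the IAO charges, at B3LYP-D3(BJ)/def2-SVP. The set assigned the saddle point to this reaction with a trained classifier, and it reports no path followed from it at a DFT level.

The geometry of the six-membered ring comes before the energies. On the hydrogen's new partner, the optimised saddle point has C7-H8 measuring 1.26 Å at the transition state, and the forecast of 1.37 Å for C7-H8 was 0.11 Å too long, which counts as a hit. The hydrogen's old partner stands opposite, with O8-H8 measuring 1.39 Å. The carbon-carbon bond that joins the two fragments appears as C2-C3 measuring 1.92 Å. The forecast of 2.10 Å for C2-C3 was 0.18 Å too long.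

The bond orders say how far each bond has changed between the reactant and the products. For the two bonds to hydrogen: C7-H8 has made 57% of its change in bond order, and O8-H8 has made 63% of its change in bond order. For the bond between the fragments, C2-C3 has made 45% of its change in bond order. At the transition state, O8-H8 is further along than C2-C3. Over all three, on average the three forming and breaking bonds stand at 55% of their change in bond order at the transition state, and the six changing bonds show a synchronicity of 0.91 at the transition state. On the position of the saddle point, the blind forecast that the transition state would be late does not hold: the saddle point is central.

The energies remain. The two products lie at a reaction energy of 10.2 kcal/mol. For the back reaction the data set has a reverse barrier above the separate products that comes to 35.4 kcal/mol. In the forward direction the calculation finds a barrier of 45.6 kcal/mol above the reactant; the blind forecast of 45.0 kcal/mol for the barrier was 0.6 kcal/mol too low, which counts as a hit.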